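Notes to self on what "the barrier" means for this cycloaddition, `COC(=O)C[N+:3](=[CH2:2])[O-:6].CO[C:7]#[CH:5]>>COC(=O)C[N:3]1[CH2:2][C:7](OC)=[CH:5][O:6]1`.

Start with the drawing. In `COC(=O)C[N+:3](=[CH2:2])[O-:6]`, C2 is an unsubstituted methylene end, double-bonded to N3. N3 carries the formal positive charge, O6 carries the formal negative charge, and N3 also holds a methylene group that leads to a methyl ester. In `CO[C:7]#[CH:5]`, C7 bears a methoxy group and C5 bears only a hydrogen. Two bonds form: C2-C7 forms and O6-C5 forms. C2-N3 drops to a single bond, and the triple bond C7-C5 is drawn as a double bond in `COC(=O)C[N:3]1[CH2:2][C:7](OC)=[CH:5][O:6]1`. At the transition state the reacting atoms form a ring of five atoms, and the methoxy carbon ends up next to C2.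

Questions before any number. How high is the saddle point above the two separate molecules? Which kinds of energy can that height be quoted in? How far does each step from one kind to the next move it?

Convention, said once: energies are given in electronic energy at ωB97M-V/def2-TZVP//B3LYP-D3(BJ)/def2-SVP in the gas phase, unless something else is named, and a barrier is counted from the separated molecules.

For the bare starting value, the calculation finds a barrier in electronic energy above the separated molecules at ωB97M-V/def2-TZVP//B3LYP-D3(BJ)/def2-SVP in the gas phase that comes to 12.2 kcal/mol.

Next kind: going from electronic energy to electronic energy with zero-point energy at B3LYP-D3(BJ)/def2-SVP in the gas phase raises the barrier, counted from the separated molecules, by 1.2 kcal/mol. With that correction included, the saddle point has a barrier in electronic energy with zero-point energy above the separated molecules at ωB97M-V/def2-TZVP//B3LYP-D3(BJ)/def2-SVP in the gas phase that comes to 13.4 kcal/mol.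

The enthalpy of activation is the enthalpy of the transition state minus that of the reactants, meaning electronic energy plus zero-point and thermal contributions on both sides. For this step, going from electronic energy to enthalpy at B3LYP-D3(BJ)/def2-SVP in the gas phase moves the barrier, counted from the separated molecules, by 0.6 kcal/mol, which counts as about the same. Quoted that way, the computed value is a barrier in enthalpy above the separated molecules at ωB97M-V/def2-TZVP//B3LYP-D3(BJ)/def2-SVP in the gas phase that comes to 12.7 kcal/mol.

Next in line, going from electronic energy to free energy (harmonic, 1 atm) at B3LYP-D3(BJ)/def2-SVP in the gas phase raises the barrier, counted from the separated molecules, by 13.8 kcal/mol. The result is a barrier in free energy (harmonic, 1 atm) above the separated molecules at ωB97M-V/def2-TZVP//B3LYP-D3(BJ)/def2-SVP in the gas phase that comes to 26.0 kcal/mol.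

A further way of quoting it: the optimised structures yield a barrier in free energy (harmonic, 1 M) above the separated molecules at ωB97M-V/def2-TZVP//B3LYP-D3(BJ)/def2-SVP in the gas phase that comes to 24.1 kcal/mol.

One treatment is still left to go through. Here going from electronic energy to free energy (low modes after Grimme, 1 atm) at B3LYP-D3(BJ)/def2-SVP in the gas phase raises the barrier, counted from the separated molecules, by 14.4 kcal/mol. This treatment also leads to a barrier in free energy (low modes after Grimme, 1 M) above the separated molecules at ωB97M-V/def2-TZVP//B3LYP-D3(BJ)/def2-SVP in the gas phase that comes to 24.7 kcal/mol. Finally, the same saddle point carries a barrier in free energy (low modes after Grimme, 1 atm) above the separated molecules at ωB97M-V/def2-TZVP//B3LYP-D3(BJ)/def2-SVP in the gas phase that comes to 26.6 kcal/mol.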